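How high is the barrier of this step, and which number should I quote when several are on offer?

Start with the drawing: `FC(F)(F)[C@@H:8]([C@H:9](F)[CH:4]=[CH2:3])[CH:2]=[CH2:7]>>FC(F)(F)/[CH:8]=[CH:2]/[CH2:7][CH2:3]/[CH:4]=[CH:9]\F`. C9 carries a fluorine, C8 carries a trifluoromethyl group, and these two carbons are bonded to each other. C9 also holds the alkene carbon C4, and C8 holds the alkene carbon C2; the alkene ends are C3 and C7.

The step drawn here, read from left to right, is a Cope rearrangement.

Reading the two sides, C3-C7 forms and C9-C8 breaks. C3-C4 and C2-C7 each drop to a single bond, while C4-C9 and C8-C2 each rise to a double bond. At the saddle point the reacting atoms form a ring of six atoms, in a boat.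

The forecaster reasoned that a boat should cost extra because the two allyl halves would interact badly through their central carbons. The forecaster expected a barrier above that of a plain hexadiene. It argued that the fluorine and the trifluoromethyl group should weaken C9-C8 and bring the barrier back down. It thought that parting these two groups should help as well.

For the overall energy, the forecaster reasoned that two internal alkenes should be a gain over two terminal ones. The forecaster expected some cost from both substituents landing on alkene carbons and from the cis fluoroalkene. The forecaster concluded that the step should still release energy.

The setting, unless another is named: electronic energy, ωB97M-V/def2-TZVP//B3LYP-D3(BJ)/def2-SVP, the gas phase, with a barrier measured from the reactant at its lowest located minimum. Here the calculation gives a barrier of 44.9 kcal/mol above the reactant at its lowest located minimum, in electronic energy at ωB97M-V/def2-TZVP//B3LYP-D3(BJ)/def2-SVP in the gas phase. For the height of the saddle point, the blind forecast of 39.0 kcal/mol for the barrier in electronic energy above the reactant at its lowest located minimum at ωB97M-V/def2-TZVP//B3LYP-D3(BJ)/def2-SVP in the gas phase lies 5.9 kcal/mol under the calculated value.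

That is one figure among several for one saddle point, so let us walk through the kinds of energy. Next along comes a barrier of 43.7 kcal/mol above the reactant at its lowest located minimum, in electronic energy with zero-point energy at ωB97M-V/def2-TZVP//B3LYP-D3(BJ)/def2-SVP in the gas phase. The following rung is a barrier of 43.2 kcal/mol above the reactant at its lowest located minimum, in enthalpy at ωB97M-V/def2-TZVP//B3LYP-D3(BJ)/def2-SVP in the gas phase.

The free energy of activation is the free energy of the saddle point minus the free energy of the reactant. The harmonic treatment yields a barrier of 44.7 kcal/mol above the reactant at its lowest located minimum, in free energy (harmonic, 1 atm) at ωB97M-V/def2-TZVP//B3LYP-D3(BJ)/def2-SVP in the gas phase. Handling the low modes separately yields a barrier of 44.3 kcal/mol above the reactant at its lowest located minimum, in free energy (low modes after Grimme, 1 atm) at ωB97M-V/def2-TZVP//B3LYP-D3(BJ)/def2-SVP in the gas phase. With the standard state changed, the calculation has a barrier of 44.3 kcal/mol above the reactant at its lowest located minimum, in free energy (low modes after Grimme, 1 M) at ωB97M-V/def2-TZVP//B3LYP-D3(BJ)/def2-SVP in the gas phase.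

Now ask where the count starts. The minimum at the reactant end of the path is a starting point of its own, and from there the calculation has a barrier of 44.9 kcal/mol above the minimum at the reactant end of the path, in electronic energy at ωB97M-V/def2-TZVP//B3LYP-D3(BJ)/def2-SVP in the gas phase.

Last comes where the step leads. The geometry level has a reaction energy of -1.3 kcal/mol between the minima at the two ends of the path, in electronic energy at B3LYP-D3(BJ)/def2-SVP in the gas phase. The path has a reaction energy of -0.2 kcal/mol between the minima at the two ends of the path, in electronic energy at ωB97M-V/def2-TZVP//B3LYP-D3(BJ)/def2-SVP in the gas phase. The step has a reaction energy of -1.5 kcal/mol between the reactant and the product, each at its lowest located minimum, in electronic energy at ωB97M-V/def2-TZVP//B3LYP-D3(BJ)/def2-SVP in the gas phase. The blind forecast of -6.0 kcal/mol for the reaction energy in electronic energy between the reactant and the product, each at its lowest located minimum at ωB97M-V/def2-TZVP//B3LYP-D3(BJ)/def2-SVP in the gas phase lies 4.5 kcal/mol under the calculated value.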